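`C=C[N:2]=[N+:8]=[N-:4].CCC(=O)/[CH:9]=[CH:5]\C>>C=C[N:2]1[N:8]=[N:4][C@H:9](C(=O)CC)[C@@H:5]1C`

`C=C[N:2]=[N+:8]=[N-:4].C/[CH:5]=[CH:9]\[N+](=O)[O-]>>C=C[N:2]1[N:8]=[N:4][C@@H:9]([N+](=O)[O-])[C@H:5]1C`

Read from left to right, both reactions drawn here are of one class: each is a 1,3-dipolar cycloaddition of an azide to an alkene.

The propanoyl member and the nitro member differ in one place: the group on C9. In the propanoyl member C9 carries a ketone carbonyl, with an ethyl group on the carbonyl carbon; in the nitro member C9 carries the nitrogen of a nitro group. That group sits directly on an atom that takes a new bond. Everything else is shared. The azide is vinyl azide, with its vinyl group on N2 and the chain N2, N8, N4 carrying a plus charge on N8 and a minus charge on N4. The other partner is a cis alkene, with a methyl group on C5 and the changed group on C9. In both reactions two bonds form: N2-C5 and N4-C9. C5-C9 and N2-N8 each drop to a single bond. No bond breaks outright, and the three nitrogens stay joined in a chain. Each product is a ring of five atoms, N2, N8, N4, C9 and C5, with a double bond between N8 and N4. The vinyl group stays on N2, the methyl group on C5 and the propanoyl or nitro group on C9, and C5 and C9 are stereocentres.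

The kind of energy and the level stay the same throughout: electronic energy, at B3LYP-D3(BJ)/def2-SVP; at 1.0 kcal/mol or less a gap counts as too close to call; both media are asked on one set of geometries, optimised in the gas phase; the two barriers have one kind of zero: the separated molecules. In the gas phase the calculation gives 11.0 kcal/mol for the propanoyl member and 12.8 kcal/mol for the nitro member; the gap is 1.8 kcal/mol, and the lower barrier is the propanoyl member's. In a conductor-like polarizable continuum model of acetonitrile one finds a barrier of 11.9 kcal/mol for the propanoyl member and of 12.9 kcal/mol for the nitro member: the two lie 1.0 kcal/mol apart, too close to call. The barriers move by +0.9 kcal/mol for the propanoyl member and by +0.1 kcal/mol for the nitro member between the gas phase and the conductor-like model of acetonitrile; the gap, the nitro member's barrier less the propanoyl member's, goes from +1.8 kcal/mol to +1.0 kcal/mol: a move of 0.8 kcal/mol. For the 490 pairs counted in this class, which 505 reactions make up, the same change of medium moves a barrier by 1.4 kcal/mol in the median and a pair's gap by 0.5 kcal/mol, sizes without sign; eight of ten gaps move by 1.1 kcal/mol or less; of the 278 pairs whose gap is called in the gas phase, the order is kept in the conductor-like model of acetonitrile by 228, turned round by none and too close to call for 50; this pair is among those counted. As for a further pair of this class, the estimate of the gap in the conductor-like model of acetonitrile is the gap in the gas phase, to within 1.1 kcal/mol in eight cases of ten; against a gap's 0.5 kcal/mol, a barrier's own median move is 1.4 kcal/mol: twice as much or more; these numbers leave aside how near the continuum model comes to the truth. This pair's gap moves by 0.8 kcal/mol, within the 1.1 kcal/mol that eight of ten keep; the propanoyl member has the lower barrier in the gas phase; in the conductor-like model of acetonitrile the two are too close to call.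

How often such an estimate holds was counted on some computed cases of the class; for further cases it may hold less often.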